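Start with the drawing, `Br[C:3](=[CH2:6])[CH:7]=[O:8].CCO[C:2](C)=[CH2:1]>>CCO[C@:2]1(C)[O:8][CH:7]=[C:3](Br)[CH2:6][CH2:1]1`. What sits on the atoms that react? C2 carries an ethoxy group and a methyl group, while C1 and C6 are methylene ends. The bromine stands on C3, between C6 and C7, and O8 is double-bonded to C7. Which bonds have to form? Two do, C6-C1 and O8-C2. As drawn, C3-C7 rises to a double bond, while C6-C3, C7-O8 and C1-C2 each drop to a single bond. The product `CCO[C@@]1(C)CCC(Br)=CO1` holds a six-membered ring.

Now make the one change: put fluorine on C3 in place of the bromine, and `[CH2:6]=[C:3](Br)[CH:7]=[O:8]` becomes `[CH2:6]=[C:3](F)[CH:7]=[O:8]`. The second molecule, `C=C(C)OCC`, stays as it is. Where does the changed group stand, then? You find it on C3, which is in neither of the forming bonds, right next to C6, an atom that takes on a new bond.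

What should the halogen do there? From the structures one would expect the barrier to depend chiefly on how far the halogen would bring down the empty orbital of the chain O8, C7, C3, C6 and take up the negative charge arriving there. Both halogens should withdraw electron density inductively. Fluorine should also donate its lone pairs into the carbon-carbon double bond, and that donation would partly cancel the withdrawal. The forecaster reasoned that bromine would donate less and would accept charge more readily. The forecaster expected a lower barrier for the bromo member and a clear gap between the two.

Unless something else is named, barriers are counted from the separated molecules and given in electronic energy, in the gas phase, at ωB97M-V/def2-TZVP//B3LYP-D3(BJ)/def2-SVP. The blind forecast that the bromo member would have the lower barrier holds: the barrier in electronic energy above the separated molecules at ωB97M-V/def2-TZVP//B3LYP-D3(BJ)/def2-SVP in the gas phase for the bromo member, 14.2 kcal/mol, is lower than that for the fluoro member, 20.4 kcal/mol. As to the size of the gap, the blind forecast of 1.5 kcal/mol for the gap by which the bromo member would lie below the other, both barriers taken in electronic energy above the separated molecules at ωB97M-V/def2-TZVP//B3LYP-D3(BJ)/def2-SVP in the gas phase, came out 4.7 kcal/mol too small. With fluorine on C3, the barrier in electronic energy above the separated molecules at ωB97M-V/def2-TZVP//B3LYP-D3(BJ)/def2-SVP in the gas phase of the fluoro member lies 6.2 kcal/mol above that of the bromo member. And the two barriers at the level of the geometries? The barrier in electronic energy above the separated molecules at B3LYP-D3(BJ)/def2-SVP in the gas phase for the bromo member, 5.5 kcal/mol, is lower than that for the fluoro member, 10.6 kcal/mol.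

Now open the two transition states and hold them side by side. In each, the reacting atoms form a ring of six atoms, with the exo shape. Endo and exo go by the alkene's methyl group here, and not by its ether group. C6 stands next to C3. The first bond to ask about is therefore the one that C6 makes with the partner, C6-C1. How long is it? In the optimised structures, C6-C1 at the transition state of the bromo member, 1.91 Å, is longer than that bond at the transition state of the fluoro member, 1.85 Å. And how far has it come? The bond orders are of Wiberg's kind, in the IAO basis, at B3LYP-D3(BJ)/def2-SVP. The share of its change in bond order that C6-C1 has made at the transition state of the bromo member, 53%, is smaller than that at the transition state of the fluoro member, 59%.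

Turn to the other new bond, O8-C2. The two members are about the same in the O8-C2 distance and the share of its change in bond order that O8-C2 has made, all at the transition state. You can now compare the two bonds inside each member: C6-C1 is further along than O8-C2 at the transition state of the bromo member, and at the transition state of the fluoro member, C6-C1 is further along than O8-C2. Where on the path do these saddle points stand? The transition state is early in both members. And where does the step end? The reaction energy in electronic energy between the separate, relaxed molecules of the two sides at ωB97M-V/def2-TZVP//B3LYP-D3(BJ)/def2-SVP in the gas phase for the bromo member, -33.9 kcal/mol, and that for the fluoro member, -33.4 kcal/mol, are about the same.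

Does the C6-C1 distance at the transition state go along with the barrier here?

In this pair the lower barrier in electronic energy above the separated molecules at ωB97M-V/def2-TZVP//B3LYP-D3(BJ)/def2-SVP in the gas phase goes with the longer C6-C1 distance at the transition state.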